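Which atoms join when this nitrone meets this imine, and what molecule comes out? Let us take it patiently, from the drawing and the groups on it, `CC[N+:3](=[CH2:6])[O-:5].COC[N:7]=[CH2:9]>>CC[N:3]1[CH2:6][N:7](COC)[CH2:9][O:5]1`: an ethyl group sits on N3, right next to the reacting atoms C6 and O5, and a methoxymethyl group sits on the reacting atom N7. The step drawn here, read from left to right, is a 1,3-dipolar cycloaddition of a nitrone to an imine. The nitrone has N3 in the middle, with a formal positive charge; it holds the methylene carbon C6 by a double bond and O5, which bears a formal negative charge, by a single bond. The imine has a double bond between N7 and the methylene carbon C9. C6 and C9 each carry two hydrogens and no further group. The methoxymethyl group reaches N7 through its own methylene carbon, which bears an ether oxygen and then a methyl group. On the right stands one neutral molecule, a saturated ring of five atoms, in the order N3, C6, N7, C9, O5, with O5 bonded to N3. Two bonds are new on this side: C6-N7 forms between the nitrone's carbon and the imine's nitrogen, and O5-C9 forms between the nitrone's oxygen and the imine's carbon. C6-N3 drops to a single bond, and N7-C9 drops to a single bond. The formal charges on N3 and O5 are gone. Reaction energies are differences between the separate, relaxed molecules of the two sides; both levels are run on one set of geometries, from B3LYP-D3(BJ)/def2-SVP; the comparison is of electronic energies in the gas phase. This step's reaction energy reads -17.8 kcal/mol at B3LYP/def2-SVP and -24.3 kcal/mol at B3LYP-D3(BJ)/def2-SVP: the reaction energy shifts by -6.5 kcal/mol. For this class (73 counted steps), the shift has a median of -7.5 kcal/mol, eight of ten from -8.5 kcal/mol to -6.2 kcal/mol; not among those counted, this step lies inside that span. For a further step of this class, the class's rule gives that step's reaction energy at B3LYP-D3(BJ)/def2-SVP as the one at B3LYP/def2-SVP less 7.5 kcal/mol, give or take 1.3 kcal/mol, as far as that span reaches from the median; the margin tells how well the one level can stand in for the other in this class, not how accurate either is. Worked on this step, -17.8 kcal/mol less 7.5 kcal/mol makes -25.3 kcal/mol; the value computed at B3LYP-D3(BJ)/def2-SVP is -24.3 kcal/mol; the difference, 1.0 kcal/mol, is inside the margin; without the median shift the two values lie 6.5 kcal/mol apart.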